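How does this ester come apart into two molecules along its reaction path?

Begin at the reactant end of the path, where every bond stands as drawn in the ester `CC(=O)O[C@@H](C[N+](=O)[O-])C(F)(F)F`. The reaction as drawn, with labels on the reacting atoms, is `C[C:6](=[O:3])[O:5][C@H:1](C(F)(F)F)[CH2:4][N+](=O)[O-]>>C[C:6]([OH:3])=[O:5].O=[N+]([O-])/[CH:4]=[CH:1]/C(F)(F)F`.

C1 carries one hydrogen, the trifluoromethyl group and the ester oxygen O5. Its neighbour C4 carries the nitro group and two hydrogens, one of them named H4. O5 is bonded to C6, which also bears a methyl group and the doubly bonded oxygen O3. On the other side of the arrow stand two molecules, the acid `CC(=O)O` and the alkene `O=[N+]([O-])/[CH:4]=[CH:1]/C(F)(F)F`, in which C4 and C1 are joined by a double bond.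

As drawn, from left to right, this step is an ester pyrolysis (syn elimination of an acid from a carboxylic or carbonic ester).

Now compare the two sides atom by atom. H4-C4 breaks, C1-O5 breaks, and H4-O3 forms, so H4 passes from carbon to the oxygen O3. C4-C1 rises to a double bond, O5-C6 rises to a double bond, and C6-O3 drops to a single bond. In the acid, O5 is the doubly bonded oxygen and O3 carries the former H4. Go round the atoms H4, O3, C6, O5, C1 and C4: at the transition state the reacting atoms form a ring of six atoms.

Now for the calculation itself. Unless something else is named, barriers are counted from the minimum at the reactant end of the path and given in electronic energy, in the gas phase, at B3LYP-D3(BJ)/def2-SVP. Also, by bond order is meant the Wiberg bond order in the IAO basis.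

Look at H4 between O3 and C4, and at C1-O5: the point at 2% of the stretch of the path in which the bonds change has an electronic energy at B3LYP-D3(BJ)/def2-SVP in the gas phase of 7.4 kcal/mol above the minimum at the reactant end of the path, with 1.77 Å for H4-O3 (bond order 0.06), 1.10 Å for H4-C4 (0.85), 1.47 Å for C1-O5 (0.91).

Where does the transition state lie? The transition state is reached at 41% of the stretch of the path in which the bonds change.

How high does that point stand? The calculation gives a barrier of 36.0 kcal/mol at B3LYP-D3(BJ)/def2-SVP in the gas phase, in electronic energy, above the minimum at the reactant end of the path. Beside it stands a barrier of 39.0 kcal/mol at ωB97M-V/def2-TZVP//B3LYP-D3(BJ)/def2-SVP in the gas phase, in electronic energy, above the minimum at the reactant end of the path.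

How far have the three bonds come at that point? At the transition state the three forming and breaking bonds stand, on average, at 63% of their change in bond order; under 40% counts as early and over 60% as late, so it is late; the per cent of the stretch measures something else, the place on the way.

In the calculation, the path has a single stage.

Now return to H4-O3, H4-C4 and C1-O5: the point at 74% of the stretch of the path in which the bonds change has an electronic energy at B3LYP-D3(BJ)/def2-SVP in the gas phase of 28.1 kcal/mol above the minimum at the reactant end of the path, with 0.98 Å for H4-O3 (bond order 0.77), 1.90 Å for H4-C4 (0.06), 2.02 Å for C1-O5 (0.20).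

From the point at 74% of that stretch the energy has 18.4 kcal/mol yet to fall to the minimum at the product end of the path. The step comes out with a 9.7 kcal/mol reaction energy at B3LYP-D3(BJ)/def2-SVP in the gas phase, in electronic energy, between the minima at the two ends of the path.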